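A forecaster of this step had the drawn structures, the bonds that change, the level and the medium in hand; it had no number of the calculation. The step as drawn is `[O-:2][C@@](OCC(F)(F)F)([NH+:8]1CCCC1)c1nonc1NCn1nnnc1.c1c[nH:1][c:5](=[O:10])cc1>>FC(CO[C@@](c1c(non1)NCn1nnnc1)([N:8]1CCCC1)[OH:2])(F)F.[c:5]1([OH:10])cccc[n:1]1`. As drawn, the step is a proton relay via 2-pyridone which converts a zwitterionic tetrahedral adduct into the neutral one.

The substrate is built around one tetrahedral carbon. That carbon bears O2, which carries a formal negative charge, and N8, which carries a formal positive charge and the hydrogen H8. N8 belongs to a five-membered ring with four carbons. The other two groups on the central carbon are a trifluoroethoxy group and a five-membered ring of two carbons, two nitrogens and one oxygen. A ring carbon of that second ring bears an amino nitrogen, and a methylene group links this nitrogen to a further five-membered ring of one carbon and four nitrogens. The pyridone is a six-membered ring in which N1 bears H1 and the neighbouring C5 bears O10. Two bonds break, N8-H8 and N1-H1. Two bonds form, O2-H1 and H8-O10. In the products, the former H1 sits on O2, the former H8 sits on O10, and N8 and N1 carry no hydrogen.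

The forecaster reasoned that the charge-separated adduct would be very unfavourable in the gas phase. Neutralising it was expected to be strongly downhill, even with the cost of the tautomer change. The forecaster concluded that such a step should have an early transition state, with a barrier paid mainly for tightening the ring of the relay and for beginning the tautomer change. The forecaster judged O2 to be the strongest base present, so O2 should pull H1 first. The pyridone would then have pyridonate character, and that should make O10 basic enough to pull H8. The forecaster expected H8 to be in transit at the saddle point and closer to N8 than to O10.

The scale is gas-phase electronic energy, from the minimum at the start of the path; in that minimum the molecules lie together as one complex. Behind geometries and energies stands OrbMol v2 (a neural network potential). For this step the calculation returns a 5.7 kcal/mol barrier; the blind forecast of 3.5 kcal/mol for the barrier lay 2.2 kcal/mol too low. The step has a reaction energy that comes to -0.8 kcal/mol between the minima at either end, the products staying together as one complex. At this level and between these minima, the step is less downhill than the forecaster expected. One arrangement and conformer of the partners was followed, and a lower one may exist.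

Next come the bonds to the two moving protons, H1 and then H8. The reactant has an N1-H1 separation of 1.05 Å at the reactant end of the path. The saddle point shows N1-H1 measuring 1.34 Å in the transition state and O2-H1 measuring 1.15 Å in the transition structure. The product has O2-H1 of length 1.00 Å at the path's end. Bond orders are Wiberg's, from GFN2-xTB. For H1 the saddle point has an O2-H1 bond order of 0.50 in the transition structure and an N1-H1 bond order of 0.37. In the pyridone the computation returns an O10-C5 bond order of 1.34. Around H8 the saddle point has an N8-H8 bond order of 0.62 and an H8-O10 bond order of 0.27.

The lengths around H8 complete the picture. The reactant shows an N8-H8 length of 1.05 Å in the path's first minimum. The optimised saddle point shows N8-H8 of length 1.14 Å in the transition structure. The forecast of 1.17 Å for N8-H8 lay 0.03 Å too long. On the receiving oxygen, the product has H8-O10 measuring 1.00 Å at the product end of the path. The saddle point shows an H8-O10 distance of 1.39 Å in the transition structure, and the forecast of 1.35 Å for H8-O10 proved 0.04 Å too short. The potential mimics ωB97M-V with def2-TZVPD. To match DFT on similar steps, the energy of the saddle point was lowered by three tenths of a kcal/mol. Zero-point energy is not part of the electronic energies, while a hydrogen moves in this step.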